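Cyano member: `N#C/[CH:9]=[CH:5]/[CH:3]=[CH2:6].C1CC1[CH:1]=[O:8]>>N#C[C@@H:9]1[CH:5]=[CH:3][CH2:6][C@H:1](C2CC2)[O:8]1` Hydrogen member: `[CH2:6]=[CH:3][CH:5]=[CH2:9].C1CC1[CH:1]=[O:8]>>C1CC1[C@@H:1]1[CH2:6][CH:3]=[CH:5][CH2:9][O:8]1`

Read from left to right, both reactions drawn here are of one class: each is a hetero-Diels-Alder reaction of a diene with a heterodienophile.

Same in both: the partner is cyclopropanecarbaldehyde, an aldehyde with a cyclopropyl group on the carbonyl carbon C1 and its oxygen O8, and the four-carbon diene chain runs C6, C3, C5, C9. Same bond work too: two new bonds form, C6-C1 and C9-O8. Nothing is drawn as breaking outright. The double bonds rearrange: C1-O8 drops to a single bond, C6-C3 drops to a single bond, C5-C9 drops to a single bond, and C3-C5 rises to a double bond. The one change is the group on C9. In the hydrogen member the diene is plain butadiene, and C9 is a methylene end. In the cyano member a cyano group takes the place of one hydrogen on C9. That group sits directly on a reacting atom, the carbon that bonds to O8. Both products are six-membered rings with one oxygen, running O8, C1, C6, C3, C5, C9, with the cyclopropyl group on C1. In the cyano member's product the cyano group stays on C9, beside the ring oxygen; the hydrogen member's product has a methylene there.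

Gaps of 1.0 kcal/mol or less are left uncalled; every barrier below is computed at B3LYP-D3(BJ)/def2-SVP in the gas phase; one set of geometries, from B3LYP-D3(BJ)/def2-SVP, serves both kinds of energy, and the harmonic frequencies come from there too; the zero of both barriers is the separated molecules; a free energy here means 298.15 K and an ideal gas at 1 atm for every molecule; the free energy, unlike the electronic energy, counts that two separate molecules give up free motion to reach one saddle point.

In electronic energy the calculation gives 27.0 kcal/mol for the cyano member and 24.4 kcal/mol for the hydrogen member, a gap of 2.6 kcal/mol with the hydrogen member as the lower.

In free energy one finds a barrier of 42.0 kcal/mol for the cyano member and of 39.0 kcal/mol for the hydrogen member; the gap is 3.0 kcal/mol, and the lower barrier is the hydrogen member's.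

Between electronic energy and free energy the two barriers move by +15.0 kcal/mol (the cyano member) and +14.6 kcal/mol (the hydrogen member): the gap (the hydrogen member's barrier less the cyano member's) goes from -2.6 kcal/mol to -3.0 kcal/mol and so moves by 0.4 kcal/mol.

Across 509 counted pairs of 516 reactions in this class, a gap moves by 0.4 kcal/mol in the median where a barrier moves by 15.2 kcal/mol (sizes alone), and by 0.7 kcal/mol or less in eight pairs of ten; counted over the 357 pairs whose gap is called in electronic energy: the same order in free energy in 325, the other order in none, too close to call in 32; this pair is one of those counted.

Where a further pair of the class comes in, the gap in free energy is estimated as the gap in electronic energy, plus or minus 0.7 kcal/mol in eight cases of ten; against a gap's 0.4 kcal/mol, a barrier's own median move is 15.2 kcal/mol: twice as much or more; these numbers leave aside how near the harmonic treatment comes to the truth.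

The gap of this pair moves by 0.4 kcal/mol, which lies within the 0.7 kcal/mol that covers eight cases of ten; and the order stands: the lower barrier is the hydrogen member's in electronic energy and in free energy.

How often such an estimate holds was counted on some computed cases of the class; for further cases it may hold less often.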